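A forecaster working blind had the structures of the step, the bonds that change, the level of theory and the medium in front of it, and it had no number of the calculation to go on, neither an energy nor a length. The drawing it read was this: `C/[N+:8]([CH2-:7])=[CH:1]/[C:2](C)=O.FC(F)[C:6]#[CH:4]>>C[N:8]1[CH2:7][C:6](C(F)F)=[CH:4][C@H:1]1[C:2](C)=O`. Everything that can be said before any calculation starts from that line. The step drawn here, read from left to right, is a 1,3-dipolar cycloaddition of an azomethine ylide to an alkyne. To name the two molecules, partner A is `[CH2-:7]/[N+:8](C)=[CH:1]\[C:2](C)=O`, which bears C1, C2, C7 and N8, and partner B is `[CH:4]#[C:6]C(F)F`, which bears C4 and C6.

Partner A is drawn as a chain of three atoms, C7, N8 and C1, with a formal negative charge on C7 and a formal positive charge on N8. N8 also bears a methyl group and is joined to C1 by a double bond. C1 bears one hydrogen and the acetyl group, whose carbonyl carbon is C2. Partner B has a triple bond between C4 and C6. C4 bears a hydrogen at the end of the chain, and C6 bears the difluoromethyl group. On the right of the arrow, C1 is bound to C4 and C7 is bound to C6, and these are the two bonds that form. C4-C6 is drawn there as a double bond, and C1-N8 as a single bond. The drawn product holds a five-membered ring with one nitrogen in it.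

From these structures the forecaster reasoned that the two ends of the dipole would differ sharply. It expected C7, the bare methylene end, to carry the largest share of the nucleophilic character. The forecaster expected the charge at C1 to spread into the acetyl group. The difluoromethyl group should make the alkyne only modestly electrophilic. The forecaster concluded that C7-C6 should be the shorter forming bond at the transition state, and that C1-C4 should be the longer one. The forecaster judged the ylide to be a reactive dipole of high energy. The barrier above the complex of the two partners should then be low. The forecaster pictured a transition state with long forming bonds and a ring still open. An early transition state should therefore be the outcome.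

The search along the path ends at a saddle point with a single imaginary frequency of 294i cm-1. Of the stretching of the two forming bonds in the imaginary mode, C1-C4 makes up 34%, and of the stretching of the two forming bonds in the imaginary mode, C7-C6 makes up 66%. The optimised structure at this point has C1-C4 measuring 2.49 Å at the transition state. The forecast of 2.45 Å for C1-C4 proved 0.04 Å too short, which counts as a hit. The second forming bond appears in the same structure with C7-C6 measuring 2.37 Å. The forecast of 2.20 Å for C7-C6 proved 0.17 Å too short. At the far end of the path, the finished ring has C1-C4 measuring 1.51 Å at the product end of the path and C7-C6 measuring 1.50 Å.

The distances leave open how much bonding has developed at the saddle point. By bond order is meant the Wiberg bond order in the IAO basis, by charge the IAO charge, at B3LYP-D3(BJ)/def2-SVP. The bonds already present in the partners show a C4-C6 bond order of 2.59 at the transition state, a C1-C2 bond order of 1.15 and a C7-N8 bond order of 1.41. The two new contacts show a C1-C4 bond order of 0.21 and a C7-C6 bond order of 0.24. C1-C4 stands at 19% of its change in bond order, and C7-C6 stands at 23% of its change in bond order. On average the two forming bonds stand at 21% of their change in bond order. At the transition state, C7-C6 and C1-C4 are about equally far along, and along the path the bonds change in one stage. As to where the transition state stands on the path, the blind forecast that the transition state would be early holds: the transition state is early.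

The frontier orbitals of the separate partners come next. Partner A has the HOMO of partner A at -5.2 eV at B3LYP-D3(BJ)/def2-SVP and the LUMO of partner A at -1.3 eV at B3LYP-D3(BJ)/def2-SVP. Partner B has the HOMO of partner B at -8.5 eV at B3LYP-D3(BJ)/def2-SVP and the LUMO of partner B at -0.1 eV at B3LYP-D3(BJ)/def2-SVP. The gap from the HOMO of partner A to the LUMO of partner B at B3LYP-D3(BJ)/def2-SVP, 5.1 eV, is smaller than the gap from the HOMO of partner B to the LUMO of partner A at B3LYP-D3(BJ)/def2-SVP, 7.2 eV.

For the energies, the level is ωB97M-V/def2-TZVP//B3LYP-D3(BJ)/def2-SVP in the gas phase, the energies are given in electronic energy with zero-point energy and a barrier is counted from the complex of the two partners, unless something else is named. Bending each partner into its shape at the saddle point has a price in the calculation: the electronic distortion energy of partner A at B3LYP-D3(BJ)/def2-SVP in the gas phase, 7.3 kcal/mol, and that of partner B, 8.2 kcal/mol, are about the same. Against that price stands an electronic interaction energy of -17.1 kcal/mol between the two distorted partners at the transition state at B3LYP-D3(BJ)/def2-SVP in the gas phase. The step as a whole comes out with a reaction energy of -65.0 kcal/mol at ωB97M-V/def2-TZVP//B3LYP-D3(BJ)/def2-SVP in the gas phase, in electronic energy with zero-point energy, between the minima at the two ends of the path. The climb to the transition state comes out as a barrier of 7.5 kcal/mol at ωB97M-V/def2-TZVP//B3LYP-D3(BJ)/def2-SVP in the gas phase, in electronic energy with zero-point energy, above the complex of the two partners. The blind forecast of 9.5 kcal/mol for the barrier in electronic energy with zero-point energy above the complex of the two partners at ωB97M-V/def2-TZVP//B3LYP-D3(BJ)/def2-SVP in the gas phase proved 2.0 kcal/mol too high, which counts as a hit.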